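What does our forecaster have on the board? We grant it the structures, the bonds that change, the level and the medium, and we withhold every calculated number. Let us write the step out: `n1[n:9]([cH:5][c:6](-c2cc(ccc2Oc2ccc(S(=O)(=O)Nc3nccs3)cc2C#N)Cl)c1)C.[CH3:8]>>[C@@H:5]1([CH3:8])[N:9](N=C[C:6]1c1c(Oc2c(C#N)cc(cc2)S(=O)(Nc2sccn2)=O)ccc(Cl)c1)C`. The drawing shows an attack of a small carbon radical on a ring carbon of a five-membered aromatic ring. Reading the drawing, C5 carries a hydrogen and is bonded to N9 and C6 in the five-membered ring, and C6 bears the aryl group with the chlorine. On the right of the arrow C5 also holds the methyl carbon C8, so C5-C8 forms and no bond breaks. N9-C5 and C5-C6 are each drawn as a single bond in the product.

The forecaster reasoned that a small, reactive radical would attack through an early transition state. It expected only slight pyramidalisation at C5. The forecaster argued that the lost aromatic stabilisation would be offset by the new bond and by delocalisation in the resulting radical. It reasoned that the pyrazole ring would be less strongly aromatic than a benzene ring. The forecaster expected the radical at C6 to gain from the chlorinated aryl ring and from the neighbouring carbon-nitrogen double bond. The forecaster concluded that those features would lower the barrier a little compared with benzene. Twisting of the aryl ring should limit its overlap with the developing radical, and only part of that stabilisation should be felt at an early transition state. The forecaster judged that the remote sulfonamide, cyano and thiazole groups would matter little. It expected C5-C8 to be long at the saddle point, and it committed to one figure for that distance and one for the barrier.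

Turning to the calculation, the scale is gas-phase electronic energy, from the separated molecules. The source of the energies and geometries is the neural network potential OrbMol v2.

We begin with the ring of the reactant, which has a C5-C6 distance of 1.38 Å at the path's reactant end and an N9-C5 distance of 1.34 Å at the reactant end of the path. Now the new bond, where we find C5-C8 of length 2.20 Å in the transition structure. The guess of 2.30 Å for C5-C8 was 0.10 Å too long. The two ring bonds in that structure come with a C5-C6 separation of 1.41 Å in the transition state and an N9-C5 distance of 1.36 Å in the transition structure. In the product we read a C5-C8 distance of 1.53 Å at the end of the path, a C5-C6 distance of 1.50 Å at the product end of the path and an N9-C5 distance of 1.46 Å in the path's last minimum.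

Weighing the two sides against each other, the calculation arrives at a reaction energy of -21.8 kcal/mol between the separate, relaxed molecules of the two sides. And how high is the saddle point? The step has a barrier that comes to 7.1 kcal/mol. The blind forecast of 8.0 kcal/mol for the barrier was 0.9 kcal/mol too high. A single starting conformer lies behind the barrier. The potential was fitted to ωB97M-V/def2-TZVPD. The energy of the separated reactants was raised by four tenths of a kcal/mol, a correction fitted to DFT on similar steps.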